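`C[CH2:7][C@H:9](C)[C:8](C)(C)[O:2]O`

Let us start with what stands on the board. C9 carries a hydrogen, a methyl group and an ethyl group, joined to it through the methylene carbon C7. Next door, C8 carries two methyl groups and the hydroperoxy group, bound through O2. The reaction as drawn is `C[CH2:7][C@H:9](C)[C:8](C)(C)[O:2]O>>C[CH2:7][C:8](C)(C)[C@H:9](C)[O:2]O`. Comparing the two sides, we see that the ethyl group and the hydroperoxy group have traded places between C8 and C9. C9-C7 and C8-O2 break, while C8-C7 and C9-O2 form. At the transition state, the reacting atoms C7, C8, C9 and O2 make a ring of four atoms.

What would someone say with only these drawings in hand? The forecaster pictured C7 and O2 each bridging C8 and C9 in a four-centre arrangement. It reasoned that a neutral molecule would have no low-energy pathway for such an exchange. The forecaster argued that tertiary C8 could support positive charge once its bond to oxygen lengthened, so C8-O2 should loosen before C9-O2 tightened. The forecaster expected C9-O2 to tighten only once the ethyl group had moved. The forecaster reasoned that a single saddle with no intermediate well would carry all the bond changes, so the path should run in one stage. The forecaster expected a central transition state near the midpoint of the migration.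

Now we go to the calculation, and we fix our conventions: energies are given in electronic energy at B3LYP-D3(BJ)/def2-SVP in the gas phase, unless something else is named, and a barrier is counted from the minimum at the reactant end of the path. For the bonds, the bond orders are of Wiberg's kind, in the IAO basis and the charges are IAO charges.

Let us put a finger on C8-O2 and C9-C7. 27% into the stretch of the path in which the bonds change, the electronic energy at B3LYP-D3(BJ)/def2-SVP in the gas phase stands at 59.9 kcal/mol above the minimum at the reactant end of the path; C8-C7 is 2.38 Å long (bond order 0.06), C9-O2 is 2.41 Å long (0.02), C9-C7 is 1.80 Å long (0.84), C8-O2 is 2.10 Å long (0.53).

Where does the transition state lie? The transition state lies at 53% of the stretch of the path in which the bonds change. The blind forecast that the transition state would be central holds: the four forming and breaking bonds have made 51% of their change in bond order at the transition state, on average: by that measure (under 40% early, over 60% late) it is central; where it lies on the way, in per cent of the stretch, is another measure. On C8, at the transition state, C8-C7 is less advanced than C8-O2. On C9, at the transition state, C9-C7 is further along than C9-O2.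

How high is that saddle? The calculation finds a 92.7 kcal/mol barrier in electronic energy above the minimum at the reactant end of the path at ωB97M-V/def2-TZVP//B3LYP-D3(BJ)/def2-SVP in the gas phase. The path itself carries an 88.2 kcal/mol barrier in electronic energy above the minimum at the reactant end of the path at B3LYP-D3(BJ)/def2-SVP in the gas phase. The blind forecast of 55.0 kcal/mol for the barrier in electronic energy above the minimum at the reactant end of the path at B3LYP-D3(BJ)/def2-SVP in the gas phase was 33.2 kcal/mol too low.

Do C8-O2 and C9-O2 change together or one after the other? The blind forecast that C8-O2 would change before C9-O2 along the path holds: along the path C8-O2 changes before C9-O2. C8-O2 is half changed at 32% of the stretch of the path in which the bonds change, and C9-O2 is half changed at 69% of that stretch. For the whole set of four bonds, the blind forecast that the path would run in one stage holds: along the path the bonds change in one stage.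

Our finger moves to C8-C7 and C9-O2. 99% into the stretch of the path in which the bonds change, the electronic energy at B3LYP-D3(BJ)/def2-SVP in the gas phase stands at 28.3 kcal/mol above the minimum at the reactant end of the path; C8-C7 is 1.72 Å long (bond order 0.92), C9-O2 is 1.69 Å long (0.80), C9-C7 is 2.42 Å long (0.02), C8-O2 is 2.51 Å long (0.01). The point at 99% of that stretch is not the path's end: its energy stands 26.7 kcal/mol above the minimum at the product end of the path. The calculation arrives at a 1.6 kcal/mol reaction energy in electronic energy between the minima at the two ends of the path at B3LYP-D3(BJ)/def2-SVP in the gas phase.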